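Five reacting atoms make the ring at the saddle point of this step, and the reaction as drawn names them: `CC(C)/[CH:4]=[S+:8]/[O-:6].Fc1c(F)c(F)c([CH:3]=[CH2:7])c(F)c1F>>CC(C)[C@H:4]1[S:8][O:6][CH2:7][C@H:3]1c1c(F)c(F)c(F)c(F)c1F`. The shape of that transition state is endo.

Which atoms does each partner bring? Three come from `CC(C)/[CH:4]=[S+:8]/[O-:6]`: C4, S8 and O6 make a chain, with a double bond between C4 and S8, a formal positive charge on S8 and a formal negative charge on O6. C4 carries one hydrogen and an isopropyl group. The other two come from `[CH2:7]=[CH:3]c1c(F)c(F)c(F)c(F)c1F`: C3 and C7 make the vinyl group. C7 is a methylene end, and C3 carries one hydrogen and a benzene ring with five fluorine atoms.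

Which ends meet? C4 and O6 are the two ends of the chain, and C3 and C7 are the two ends of the vinyl group. The drawn product joins C4 to C3 and O6 to C7, so each partner gives one atom to each new bond. C4-C3 forms and O6-C7 forms in the same step. S8 stands in the middle of the chain and gains no new neighbour.

What becomes of the double bonds? C4-S8 drops to a single bond, and C3-C7 drops to a single bond. S8-O6 is drawn single on both sides, and the formal charges on S8 and O6 are gone from the drawn product.

What does the product look like? It is `CC(C)[C@H:4]1[S:8][O:6][CH2:7][C@H:3]1c1c(F)c(F)c(F)c(F)c1F`, a saturated ring of five atoms: one sulfur, one oxygen, one methylene carbon and two methine carbons. The isopropyl group stands on C4 and the fluorinated benzene ring on C3, and these two neighbouring ring carbons are its two stereocentres.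

How high is the barrier to this step?

Each number in a solvent rests on single points at the gas-phase geometries, in electronic energy at B3LYP-D3(BJ)/def2-SVP, and is set against the gas phase; the barrier is counted from the complex of the two partners; up to 0.5 kcal/mol counts as about the same. The calculation gives a barrier of 16.9 kcal/mol in the gas phase. In acetonitrile the conductor-like model raises the barrier by 0.8 kcal/mol and SMD raises it by 0.2 kcal/mol: the second counts as about the same as in the gas phase. In toluene the conductor-like model raises the barrier by 0.4 kcal/mol and SMD lowers it by 0.1 kcal/mol: both count as about the same as in the gas phase. Acetonitrile and toluene leave the barrier about where the other does, 0.4 kcal/mol apart, both in the conductor-like model.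

The charges are IAO charges. The labelled atoms are C3 and C7 of the vinyl group and C4, S8 and O6 of the chain, and at them C4-C3 and O6-C7 form, and C4-S8 and C3-C7 each drop to a single bond. Signs aside, the labelled atoms bear 0.52 e less charge at the transition state than at the reactant end of the path. Of every 100 steps computed alike whose labelled atoms bear over 0.10 e less charge, signs aside, at the transition state, acetonitrile in the conductor-like model lowers the barrier in 31, leaves it about the same in 35 and raises it in 34: this step is one of the 34 with the higher barrier; in SMD acetonitrile leaves this step's barrier about the same. Oxidised sulfur needs a larger basis than def2-SVP. On the same geometries the more reliable ωB97M-V/def2-TZVP gives this step a gas-phase barrier of 25.2 kcal/mol.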